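Take the reaction as drawn, and look first at what sits on the reacting atoms: `[CH2:3]=[CH:7][CH:5]=[CH2:2].FC[CH:1]=[O:6]>>FC[C@@H:1]1[CH2:3][CH:7]=[CH:5][CH2:2][O:6]1`. What do you see at the carbonyl? C1 carries one hydrogen and a fluoromethyl group, and O6 is bonded to C1 alone. And at the other partner? C3 and C2 are bare methylene ends of the four-carbon chain.

As drawn, from left to right, this step is a hetero-Diels-Alder reaction of a diene with a heterodienophile.

Which bonds have to change? Two bonds form, C3-C1 and C2-O6. C7-C5 rises to a double bond. C3-C7 and C5-C2 each drop to a single bond, and so does C1-O6. The product has a ring of six atoms, with the fluoromethyl group on C1. The transition state is endo.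

What would you expect from the structures alone? The forecaster reasoned that fluorine on the neighbouring carbon would pull electron density away from the carbonyl. It reasoned that this would make the aldehyde a better partner for the diene than a plain alkyl aldehyde. That pull should trim the barrier. For the energy of the whole step, the forecaster judged the carbon-oxygen pi bond to be strong. It expected less energy release than from an all-carbon case. The forecaster judged the new carbon-oxygen sigma bond to be strong as well. It expected a downhill step all the same.

So how high is the barrier? What follows is electronic energy at ωB97M-V/def2-TZVP on geometries from B3LYP-D3(BJ)/def2-SVP in the gas phase, with each barrier counted from the separated molecules, wherever nothing else is named. The calculation finds a barrier of 22.3 kcal/mol in electronic energy above the separated molecules at ωB97M-V/def2-TZVP//B3LYP-D3(BJ)/def2-SVP in the gas phase. The blind forecast of 26.0 kcal/mol for the barrier in electronic energy above the separated molecules at ωB97M-V/def2-TZVP//B3LYP-D3(BJ)/def2-SVP in the gas phase proved 3.7 kcal/mol too high.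

Now keep the structures and change only the method. One set of structures, the saddle point and the minima on both sides as optimised at B3LYP-D3(BJ)/def2-SVP, gives a barrier in electronic energy above the separated molecules in the gas phase of 16.4 kcal/mol at B3LYP-D3(BJ)/def2-SVP, 22.6 kcal/mol at B3LYP/6-31G(d), 20.4 kcal/mol at M06-2X/6-311+G(d,p), 17.4 kcal/mol at PBE0-D3(BJ)/def2-TZVP and 22.3 kcal/mol at ωB97M-V/def2-TZVP. How far do two of these stand from the method that made the geometries? With B3LYP-D3(BJ)/def2-SVP as the reference, B3LYP/6-31G(d)//B3LYP-D3(BJ)/def2-SVP gives a barrier, counted from the separated molecules, that is 6.2 kcal/mol higher, in electronic energy in the gas phase. Next, with B3LYP-D3(BJ)/def2-SVP as the reference, M06-2X/6-311+G(d,p)//B3LYP-D3(BJ)/def2-SVP gives a barrier, counted from the separated molecules, that is 4.0 kcal/mol higher, in electronic energy in the gas phase.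

What about the medium? Start with a nonpolar solvent and its two continuum models. At B3LYP-D3(BJ)/def2-SVP, in electronic energy, a conductor-like polarizable continuum model of toluene in place of the gas phase moves the barrier, counted from the separated molecules, by 0.7 kcal/mol: the two values count as about the same. At B3LYP-D3(BJ)/def2-SVP, in electronic energy, the SMD (solvation model based on density) continuum model of toluene in place of the gas phase moves the barrier, counted from the separated molecules, by 0.3 kcal/mol: the two values count as about the same. The polar solvent comes next. At B3LYP-D3(BJ)/def2-SVP, in electronic energy, a conductor-like polarizable continuum model of acetonitrile in place of the gas phase raises the barrier, counted from the separated molecules, by 1.3 kcal/mol. At B3LYP-D3(BJ)/def2-SVP, in electronic energy, the SMD (solvation model based on density) continuum model of acetonitrile in place of the gas phase moves the barrier, counted from the separated molecules, by 0.8 kcal/mol: the two values count as about the same.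

Where does the step lead? The path closes with a reaction energy that comes to -26.5 kcal/mol in electronic energy between the minima at the two ends of the path at ωB97M-V/def2-TZVP//B3LYP-D3(BJ)/def2-SVP in the gas phase. Its geometry method has a reaction energy that comes to -25.5 kcal/mol in electronic energy between the minima at the two ends of the path at B3LYP-D3(BJ)/def2-SVP in the gas phase. A second count brings a reaction energy that comes to -29.8 kcal/mol in electronic energy between the separate, relaxed molecules of the two sides at ωB97M-V/def2-TZVP//B3LYP-D3(BJ)/def2-SVP in the gas phase. The blind forecast of -22.0 kcal/mol for the reaction energy in electronic energy between the separate, relaxed molecules of the two sides at ωB97M-V/def2-TZVP//B3LYP-D3(BJ)/def2-SVP in the gas phase proved 7.8 kcal/mol too high.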